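How high is the barrier of this step? Take the drawing first, and read it from the metal outward.

`Clc1nc2c(-c3nc4ccccc4o3)cccc2cc1[CH:4]=[O:1].[IrH+:5]<-1<-2<-3<-45(<-[NH:6](C)CC[O:2]5)<-[cH]5[cH]1[cH]2[cH]4[cH-]53>>Clc1nc2c(-c3nc4ccccc4o3)cccc2cc1[CH2:4][OH:1].[Ir+:5]<-1<-2<-3<-45(<-[cH]6[cH]1[cH]4[cH-]2[cH]63)[O:2]CC[N:6]5C`

What are you looking at? The step is the reduction of a carbonyl group by an iridium hydride and the amine bound beside it. How do you read the marks around the metal? Arrows in the drawing mark atoms through which ligands lend electrons to the metal, and neighbouring carbons with arrows are held side-on as one unit. OrbMol v2 (a neural network potential) produced both geometries and energies.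

What sits on Ir5? The ligands on Ir5 at the start include cyclopentadienyl and an amino alkoxide. Two carbons link O2 to N6, and N6 also carries a methyl group and H6, while H5 sits on Ir5. Now turn to the other molecule, where you find C4 as an aldehyde carbon bonded to O1. It sits on a quinoline ring that also bears a chlorine and a benzoxazole.

Which atoms take part? By the drawing, C4-H5 and O1-H6 form while Ir5-H5 and N6-H6 break. Does the drawing carry a net charge? The whole is neutral, as the charges drawn on the metal and on its ring cancel. Do the partners stay apart? The two drawn molecules lie together as one complex at the start and at the end. How do they lie against each other? The aromatic ring on C4 points away from the ring ligand of Ir5, and the opposite arrangement was not computed.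

Now follow the shape, beginning with the hydride. Ir5-H5 runs from 1.59 Å before the step to 1.95 Å at the saddle point. C4-H5 is 1.21 Å in the transition state and 1.10 Å after the step. And the proton? N6-H6 runs from 1.02 Å before the step to 1.11 Å at the saddle point, and after the step O1-H6 stands at 0.98 Å. The angle N6-H6-O1 measures 169° in the transition state. The saddle-point length of O1-H6 is left out, as the method fixes it less well. What picture do you get at the top of the step? The hydride still bridges metal and carbon at the saddle point, nearer to carbon, while the proton is on the move. What happens to the carbonyl? O1-C4 goes from 1.21 Å before the step to 1.32 Å in the transition state and to 1.40 Å after the step. And the ligand on the metal? Before the step Ir5-N6 is 2.15 Å, at the transition state 2.09 Å, after the step 1.95 Å, and Ir5-O2 goes from 2.04 Å through 1.98 Å at the saddle to 1.96 Å.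

Now for the energies. OrbMol v2 imitates ωB97M-V/def2-TZVPD, and a small network taught at this level on similar steps corrected the electronic energies. Zero-point energy is missing from the electronic energies, and a hydrogen moves in this step. Gas-phase electronic energy is meant, counted from the starting minimum. So what is the answer to the opening question? The step climbs to a saddle point 14.0 kcal/mol above the start. The barrier starts from one conformer and arrangement of the partners, and a lower one may exist. From the other side you face a barrier that comes to 20.6 kcal/mol for the way back. Where does the step finish overall? The end lies 6.6 kcal/mol below the start.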